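Here is the step on the board: `C[C@:1]1(c2ccc(Cl)cc2)[CH:2]=[CH:8][S:3]1>>C/[C:1](c1ccc(Cl)cc1)=[CH:2]/[CH:8]=[S:3]`. What sits on the reacting atoms? You find a methyl group and a para-chlorophenyl group on C1, one hydrogen each on C2 and C8, and S3 bonded to C1 and C8 alone. As drawn, from left to right, this step is a four-electron ring opening of a 2H-thiete. What does the reactant look like? It is a four-membered ring of C1, C2, C8 and S3, with its double bond between C2 and C8, and C1 is a stereocentre. Which bond breaks? S3-C1 breaks, and that opens the ring into a chain. What becomes of the bonds that remain? Read them along the chain: C2-C1 rises to a double bond, C8-C2 drops to a single bond, and S3-C8 rises to a double bond. The sulfur end of the product is a thioaldehyde. C1, a stereocentre in the reactant, is an alkene carbon in the product, and C2-C1 is drawn with the methyl group and C8 on opposite sides, which puts the para-chlorophenyl group on the same side as C8. Every barrier is taken from the reactant at its lowest located minimum; the barriers told here are electronic energies, all at B3LYP-D3(BJ)/def2-SVP; no structure was relaxed in a solvent model: each such model acts on the gas-phase geometries as they are. In the gas phase this step's barrier is 19.6 kcal/mol; in a conductor-like polarizable continuum model of toluene it is 18.5 kcal/mol, and the shift is -1.1 kcal/mol. In the class as counted, 106 steps, a median shift of -0.6 kcal/mol is found, and a span of -1.1 kcal/mol to -0.1 kcal/mol for eight of ten; this step, itself counted, lies at the lower edge of that span. With a further step of the class in view, the class's rule gives that step's barrier in the conductor-like model of toluene as the one in the gas phase less 0.6 kcal/mol, in most cases within 0.5 kcal/mol, the span's greatest distance from the median; what the margin covers is the shift's spread among the counted steps, not a model's error; at 0.5 kcal/mol the margin is over half of the median's 0.6 kcal/mol: the rule says which way the barrier shifts rather than how far. Worked through for this step, 19.6 kcal/mol less 0.6 kcal/mol equals 19.0 kcal/mol; the barrier computed in the conductor-like model of toluene is 18.5 kcal/mol, and that leaves 0.5 kcal/mol, inside the margin; had nothing been taken off, 1.1 kcal/mol would lie between the two.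

How often such an estimate holds was counted on some computed cases of the class; for further cases it may hold less often.

This step's gas-phase barrier is better taken from ωB97M-V/def2-TZVP, which on the same geometries gives 28.4 kcal/mol.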